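Take the reaction as drawn, `Br[C:8]#[N+:5][O-:9].CCS(=O)(=O)[C:6]#[N:2]>>CCS(=O)(=O)[c:6]1[o:9][n:5][c:8](Br)[n:2]1`, and look at what sits on the reacting atoms. What does the nitrile oxide carry? You see a chain of three atoms, C8, N5 and O9, with a bromine on C8, a triple bond between C8 and N5, a formal plus charge on N5 and a formal minus charge on O9. And the nitrile? An ethylsulfonyl group stands on C6, through its sulfur, and a triple bond joins C6 to N2, which bears no substituent at all. As drawn, from left to right, this step is a 1,3-dipolar cycloaddition of a nitrile oxide to a nitrile.

Which atoms meet? The nitrile oxide offers the two ends of its chain, C8 and O9, and the nitrile offers C6 and N2. Follow the labels and you find the pairing: C8-N2 forms, and O9-C6 forms. That makes two new bonds, one at each end of the chain, and no atom leaves either molecule. What happens to the two triple bonds? C8-N5 goes from a triple bond to a ring bond, and N2-C6 does the same. At the saddle point the reacting atoms form a ring of five atoms: C8, N5, O9, C6 and N2.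

What is new in the product? You now have a five-membered ring, and the formal charges on N5 and O9 are gone. C8 keeps its bromine as its ring substituent, and C6 keeps the ethylsulfonyl group.

Both barriers are electronic energies in the gas phase, counted from the separated molecules, on geometries from B3LYP-D3(BJ)/def2-SVP. This step's barrier reads 4.2 kcal/mol at B3LYP-D3(BJ)/def2-SVP and 8.8 kcal/mol at ωB97M-V/def2-TZVP, a move by +4.6 kcal/mol. Of its class 63 steps are computed alike: for them that move has a median of +3.8 kcal/mol, and eight of ten lie between +3.1 kcal/mol and +4.5 kcal/mol: this step lies over the upper end of that span. For a next step of this class computed alike: add the class's median to the barrier at B3LYP-D3(BJ)/def2-SVP and allow for 0.7 kcal/mol: in eight of ten or more of these steps the sum lay that near the barrier at ωB97M-V/def2-TZVP. For this step the sum is 8.0 kcal/mol and the barrier at ωB97M-V/def2-TZVP 8.8 kcal/mol: 0.8 kcal/mol apart, outside the allowance; without the median added the miss is 4.6 kcal/mol; this step is one of the 63 steps counted.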